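All the forecaster could see were the drawn structures, the bonds that change, the level and the medium; every computed number stayed hidden from it. The reaction as drawn is `CNC(=O)Nc1cc(Oc2cc(C)c[n:1]c2)c([C@H]2CCC[C@H](O)C2)cn1.Fc1ccc([CH2:8][Br:7])cc1>>CNC(=O)Nc1cc(Oc2cc(C)c[n+:1]([CH2:8]c3ccc(F)cc3)c2)c([C@H]2CCC[C@H](O)C2)cn1.[Br-:7]`. Read left to right, it is a displacement of halide from an alkyl halide by the ring nitrogen of a pyridine-type heteroarene. The ring that holds N1 also carries a methyl group and is tied through an oxygen atom to a second ring, which bears the urea chain and the hydroxycyclohexyl group. C8 is the benzylic carbon of the fluorobenzyl bromide and carries Br7. N1-C8 forms and C8-Br7 breaks. On the left stand two neutral molecules, on the right a ring cation and a bromide anion. The numbers come from OrbMol v2, a neural network potential.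

The forecaster reasoned that charge should separate between the two neutral molecules. It reasoned that with no solvent the barrier should be high and the transition state late. The forecaster thought the benzylic position should help, because the ring next to C8 should conjugate with that carbon. The forecaster judged that N1 should be about as good a nucleophile as the nitrogen of ordinary pyridine. It also reasoned that joining two molecules into one should add a free-energy cost to the electronic barrier. For the lengths, the forecaster expected the carbon-bromine bond to be well stretched at a late transition state. It expected N1-C8 to stay clearly longer than in the product, because a loose benzylic transition state should keep both partners somewhat distant.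

Now the calculation. Gas-phase free energy (Grimme, 1 atm) is meant, and barriers count from the separated molecules, save where noted. The two sides of the drawing stand apart by a reaction energy of 88.8 kcal/mol, between the separate, relaxed molecules of the two sides. Only one starting conformer was followed. For the step itself, the calculation arrives at a barrier of 37.6 kcal/mol. The blind forecast of 28.0 kcal/mol for the barrier was 9.6 kcal/mol too low.

Now the geometry of the saddle point. Charges and Wiberg bond orders are those of GFN2-xTB. The three reacting atoms show an angle N1-C8-Br7 of 165° at the transition state. The two changing bonds carry an N1-C8 bond order of 0.36 at the transition state beside a C8-Br7 bond order of 0.45. For the new bond, the product has N1-C8 at 1.48 Å at the product end of the path, and the saddle point has N1-C8 at 1.94 Å at the transition state. The forecast of 2.05 Å for N1-C8 was 0.11 Å too long, which counts as a hit. On the bromide side, the reactant has C8-Br7 at 1.96 Å at the reactant end of the path, and the saddle point has C8-Br7 at 2.57 Å at the transition state. The forecast of 2.52 Å for C8-Br7 was 0.05 Å too short, which counts as a hit. The potential was fitted to ωB97M-V/def2-TZVPD. The uphill reaction energy belongs to the gas phase, where nothing solvates the ions that form; in a polar solvent such an alkylation as a rule runs downhill.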